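Which bonds have to be made and broken in `CC(C)C[C@@H]1C[C@@H:8]2[CH:9]=[N:7][C@H:2]1[N:3]=[N:1]2>>CC(C)C[C@@H]1C[CH:8]=[CH:9][N:7]=[CH:2]1.[N:1]#[N:3]`?

As drawn, from left to right, this step is a retro-Diels-Alder loss of dinitrogen from the bicyclic adduct of an azine and an alkene.

Two bonds break, C8-N1 and N3-C2. Each joins a nitrogen of the azo unit to a ring carbon, and no pair of atoms that stands apart in the reactant becomes bonded.

What sits at the reacting atoms? In `CC(C)C[C@@H]1C[C@@H:8]2[CH:9]=[N:7][C@H:2]1[N:3]=[N:1]2`, C8 and C2 are the bridgeheads, each bearing one hydrogen. Three bridges of two atoms join them: N1 and N3, linked by a double bond; C9 and N7, linked by a double bond, with one hydrogen on C9; and a saturated pair of carbons. In that pair a methylene group stands on C8, and the ring carbon on C2 carries the isobutyl group.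

What is new in the products? N1-N3 is the triple bond of `N#N`. The six-membered ring of `CC(C)C[C@H]1[CH:2]=[N:7][CH:9]=[CH:8]C1` remains: C8-C9 rises to a double bond, C2-N7 rises to a double bond, and N7-C9 drops to a single bond. C8 now bears only carbon and hydrogen, and N7 is the sole nitrogen on C2.

Counted from the reactant at its lowest located minimum: electronic energies, gas phase, geometries from B3LYP-D3(BJ)/def2-SVP throughout. The barrier of this step: 8.2 kcal/mol at B3LYP-D3(BJ)/def2-SVP; 6.7 kcal/mol at B3LYP-D3(BJ)/def2-TZVP; the move, -1.5 kcal/mol. Its class, 376 steps computed alike, has a median of -1.3 kcal/mol for that change, with eight of ten from -1.5 kcal/mol to -1.1 kcal/mol: this step lies at the lower edge of that span. The barrier at B3LYP-D3(BJ)/def2-TZVP of a next step computed alike is estimated by its barrier at B3LYP-D3(BJ)/def2-SVP with the class's median added, give or take 0.2 kcal/mol: in the class itself that held for eight of ten or more of the steps. With nothing added this step's barriers at B3LYP-D3(BJ)/def2-SVP and at B3LYP-D3(BJ)/def2-TZVP lie 1.5 kcal/mol apart; with the median added the sum reads 6.9 kcal/mol and misses by 0.2 kcal/mol: within the allowance. The 376 steps counted include this step.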